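Which bonds have to be made and broken in `C[C:2](=O)[O:4]/[CH:7]=[CH:6]\[C:9](c1ccc(Cl)cc1)=[O:1]>>C[C:2](=O)[O:1]/[C:9](c1ccc(Cl)cc1)=[CH:6]\[CH:7]=[O:4]`? O1-C2 has to form and O4-C2 has to break. The step drawn here, read from left to right, is a 1,5-shift of an acyl group between the two oxygens of an enol ester of a 1,3-dicarbonyl compound.

What does the reactant hold at these atoms? C2 is the carbonyl carbon of an acetyl group: it bears a methyl group and a doubly bonded oxygen, and its third bond runs to O4. O4 links C2 to C7. C7 bears one hydrogen and has a double bond to C6, which also bears one hydrogen and has a single bond to C9. C9 is a ketone carbon: it has a double bond to O1 and carries a benzene ring with chlorine in the para position. As drawn, O4 and C9 stand cis on the C6-C7 double bond.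

Which atoms lie between the two oxygens? The chain runs O4, C7, C6, C9, O1, so the acetyl group passes from one end of this chain to the other. No carbon-carbon bond forms or breaks, and the methyl group, the oxygen doubly bonded to C2 and the chlorinated ring keep their places.

What happens to the bonds of the chain? C7-O4 rises to a double bond. C6-C7 drops to a single bond. C9-C6 rises to a double bond. O1-C9 drops to a single bond.

What is new in the product? Its new bond is O1-C2, and O1 is now the ester oxygen on C9, which also bears the chlorinated ring. C7 is now an aldehyde carbon, with O4 as its carbonyl oxygen, and O1 and C7 stand cis on the C9-C6 double bond.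

Gas phase, electronic energies, barriers from the reactant at its lowest located minimum; the geometries come from B3LYP-D3(BJ)/def2-SVP. -2.0 kcal/mol: by so much this step's barrier moves from B3LYP/def2-SVP, 15.3 kcal/mol, to B3LYP-D3(BJ)/def2-SVP, 13.3 kcal/mol. For that change the class's median is -0.1 kcal/mol over 160 steps computed alike; eight of ten lie between -1.7 kcal/mol and +0.3 kcal/mol; this step lies under the lower end of that span. Between B3LYP/def2-SVP and B3LYP-D3(BJ)/def2-SVP the class's median move is small, -0.1 kcal/mol: on a next step of this class computed alike it is the allowance that counts: 1.6 kcal/mol around the barrier at B3LYP/def2-SVP with the median added, as in eight of ten or more of these steps. For this step the sum is 15.2 kcal/mol and the barrier at B3LYP-D3(BJ)/def2-SVP 13.3 kcal/mol: 1.9 kcal/mol apart, outside the allowance.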